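`C1C[C:7]([N+:1](=[O:6])[O-:2])([CH:9]2CCC2)C1`

On the reacting carbon C7 of the reactant sit a nitro group and a cyclobutyl group, and the neighbouring carbon C9 carries the hydrogen H9: `C1C[C:7]([N+:1](=[O:6])[O-:2])([CH:9]2CCC2)C1>>[O:6]=[N:1][OH:2].C1C[C:7](=[C:9]2CCC2)C1`. The step drawn here, read from left to right, is a five-centre loss of nitrous acid from a nitroalkane. C7, a member of a four-membered ring, is bonded to N1 of the nitro group and to C9, and it bears no hydrogen. C9 belongs to a second four-membered ring, and H9 is its one hydrogen. In the nitro group as drawn, N1 carries a formal positive charge, O6 is double-bonded to N1, and O2 is singly bonded to N1 with a formal negative charge. H9-C9 and C7-N1 break, and H9-O2 forms. In nitrous acid, `[O:6]=[N:1][OH:2]`, O2 now bears the former H9, and N1 and O2 carry no formal charge. In the alkene, `C1C[C:7](=[C:9]2CCC2)C1`, C9-C7 rises to a double bond, and C7 and C9 each bear two ring carbons and that double bond. Counted from the reactant at its lowest located minimum: electronic energies, gas phase, geometries from B3LYP-D3(BJ)/def2-SVP throughout. The barrier of this step: 50.9 kcal/mol at M06-2X/def2-TZVP; 48.9 kcal/mol at ωB97M-V/def2-TZVP; the move, -2.0 kcal/mol. That move has a median of -1.5 kcal/mol in its class (94 steps computed alike) and runs from -1.8 kcal/mol to -1.0 kcal/mol in eight of ten: this step lies under the lower end of that span. The ωB97M-V/def2-TZVP barrier of a next step computed alike is estimated from its M06-2X/def2-TZVP barrier by adding the class's median, and 0.5 kcal/mol is the allowance: eight of ten or more of the counted steps lay inside. With no median added, this step's two barriers, 50.9 kcal/mol and 48.9 kcal/mol, are 2.0 kcal/mol apart; counting the median in, the sum is 49.4 kcal/mol, the distance 0.5 kcal/mol: within the allowance; that allowance is the span's longer side from the median: a step can lie beyond the end nearer the median and within the allowance. The 94 steps counted do not include this step.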